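`CC[C:5](CC)([CH2:7]C(C)=O)[S@:3](C)=[O:8]>>CC[C:5](CC)=[CH:7]C(C)=O.C[S:3][OH:8]`

`CC[C:5](CC)([CH2:7]C(=O)C(F)(F)F)[S@@:3](C)=[O:8]>>CC[C:5](CC)=[CH:7]C(=O)C(F)(F)F.C[S:3][OH:8]`

As drawn, from left to right, either reaction is a sulfoxide syn elimination.

What stays the same in both: the sulfoxide end and the skeleton around it. In each reactant C5 is a quaternary carbon carrying two ethyl groups, the sulfur S3 and the methylene carbon C7, while S3 carries a methyl group and the oxygen O8. C7 is bonded to a ketone carbonyl carbon, so each reactant is a ketone with the sulfoxide sulfur on the second carbon along from the carbonyl carbon.

The bond changes are shared too. H7-O8 forms, H7-C7 breaks and C5-S3 breaks, all in the same step, and C7-C5 rises to a double bond while S3-O8 drops to a single bond.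

The one change is the group on C7. In the acetyl member it is an acetyl group, with a methyl group on the carbonyl carbon; in the trifluoroacetyl member it is a trifluoroacetyl group, with a trifluoromethyl group in that place. This group is bonded directly to C7, a reacting atom that loses H7 and takes on the double bond to C5. The three fluorine atoms stand on the carbon two bonds away from C7.

Each reaction gives two products. The acetyl member gives an enone with two ethyl groups on C5 and the acetyl group on C7; the trifluoroacetyl member gives the enone with the trifluoroacetyl group on C7. Both give methanesulfenic acid, where S3 keeps its methyl group and is bonded to O8, which carries the former H7.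

Gaps of 1.0 kcal/mol or less are left uncalled; each structure is the one optimised at B3LYP-D3(BJ)/def2-SVP, whatever the level of its energy; all barriers here are electronic energies in the gas phase; a barrier means, for both members, the height above the reactant at its lowest located minimum.

At B3LYP-D3(BJ)/def2-SVP the calculation gives 14.1 kcal/mol for the acetyl member and 15.6 kcal/mol for the trifluoroacetyl member: the acetyl member has the lower one, by 1.5 kcal/mol.

At B3LYP-D3(BJ)/def2-TZVP one finds a barrier of 19.6 kcal/mol for the acetyl member and of 19.4 kcal/mol for the trifluoroacetyl member; at 0.2 kcal/mol apart the two are too close to call.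

The barriers move by +5.5 kcal/mol for the acetyl member and by +3.8 kcal/mol for the trifluoroacetyl member between B3LYP-D3(BJ)/def2-SVP and B3LYP-D3(BJ)/def2-TZVP; the trifluoroacetyl member's barrier less the acetyl member's makes a gap of +1.5 kcal/mol before the change and of -0.2 kcal/mol after, a move of 1.7 kcal/mol.

Among 74 counted pairs that 69 reactions of the class form, the sizes of the moves have these medians: 6.2 kcal/mol for a barrier, 0.7 kcal/mol for a gap; for eight of ten gaps the move is 1.5 kcal/mol or less; among the 59 pairs with a called gap at B3LYP-D3(BJ)/def2-SVP the order is the same at B3LYP-D3(BJ)/def2-TZVP for 54, the other way round for none and too close to call for 5; this pair is among those counted.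

If a further pair of this class is in question, take the gap at B3LYP-D3(BJ)/def2-SVP as the estimate of the gap at B3LYP-D3(BJ)/def2-TZVP, usually to within 1.5 kcal/mol; a barrier by itself moves by 6.2 kcal/mol in the median, at least twice as far as a gap (0.7 kcal/mol); these numbers are on the change of level alone, not on how true either level is.

This pair's gap moves by 1.7 kcal/mol, beyond the 1.5 kcal/mol that eight of ten keep; the order of the two is called at B3LYP-D3(BJ)/def2-SVP and too close to call at B3LYP-D3(BJ)/def2-TZVP.

How often such an estimate holds was counted on some computed cases of the class; for further cases it may hold less often.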